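Look at the drawing with me: `COC(=O)[C:7]([CH2:5][CH2:3][C:1](OC)=[CH2:4])=[CH2:2]>>COC(=O)[C:7](=[CH2:5])[CH2:2][CH2:4][C:1](OC)=[CH2:3]`. On C7 you find the ester group, and C7 is double-bonded to the methylene end C2. On C1 you find the methoxy group, and C1 is double-bonded to the methylene end C4. Between C7 and C1 runs a chain of two methylene groups, C5 and C3. What has to change? The C4-C2 bond forms and the C3-C5 bond breaks. C1-C3 and C5-C7 rise to double bonds, while C4-C1 and C7-C2 drop to single bonds. As drawn, from left to right, this step is a Cope rearrangement. The molecules on the two sides of this step are the same, though atoms have changed places: the step is degenerate. In the calculation, the reacting atoms at the transition state form a ring of six atoms, in a chair.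

So what is open? How high is the saddle point? In which kind of energy do you quote that height? And from which starting point do you count it?

Let us fix the terms: here the level is ωB97M-V/def2-TZVP//B3LYP-D3(BJ)/def2-SVP in the gas phase, energies are told in electronic energy and a barrier is measured from the reactant at its lowest located minimum, save where something else is named. The calculation arrives at a barrier of 31.6 kcal/mol in electronic energy above the reactant at its lowest located minimum at ωB97M-V/def2-TZVP//B3LYP-D3(BJ)/def2-SVP in the gas phase.

Now take the kinds of energy in turn. What comes with the zero-point energy? You have a barrier of 31.6 kcal/mol in electronic energy with zero-point energy above the reactant at its lowest located minimum at ωB97M-V/def2-TZVP//B3LYP-D3(BJ)/def2-SVP in the gas phase. Going from electronic energy to electronic energy with zero-point energy at B3LYP-D3(BJ)/def2-SVP in the gas phase moves the barrier, counted from the reactant at its lowest located minimum, by 0.0 kcal/mol: the two values count as about the same.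

And enthalpy? Here you find a barrier of 30.8 kcal/mol in enthalpy above the reactant at its lowest located minimum at ωB97M-V/def2-TZVP//B3LYP-D3(BJ)/def2-SVP in the gas phase. Going from electronic energy to enthalpy at B3LYP-D3(BJ)/def2-SVP in the gas phase moves the barrier, counted from the reactant at its lowest located minimum, by 0.8 kcal/mol: the two values count as about the same.

What about free energy? The saddle point now stands at a barrier of 33.2 kcal/mol in free energy (harmonic, 1 atm) above the reactant at its lowest located minimum at ωB97M-V/def2-TZVP//B3LYP-D3(BJ)/def2-SVP in the gas phase. Going from electronic energy to free energy (harmonic, 1 atm) at B3LYP-D3(BJ)/def2-SVP in the gas phase raises the barrier, counted from the reactant at its lowest located minimum, by 1.6 kcal/mol.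

The treatment of low modes after Grimme gives each vibration an entropy between that of a harmonic oscillator and that of a free rotor, closer to the rotor the softer the vibration, and it keeps zero-point energy and enthalpy harmonic. With that treatment you get a barrier of 32.6 kcal/mol in free energy (low modes after Grimme, 1 atm) above the reactant at its lowest located minimum at ωB97M-V/def2-TZVP//B3LYP-D3(BJ)/def2-SVP in the gas phase. Going from electronic energy to free energy (low modes after Grimme, 1 atm) at B3LYP-D3(BJ)/def2-SVP in the gas phase moves the barrier, counted from the reactant at its lowest located minimum, by 1.0 kcal/mol: the two values count as about the same.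

Now the standard state. For the harmonic treatment you have a barrier of 33.2 kcal/mol in free energy (harmonic, 1 M) above the reactant at its lowest located minimum at ωB97M-V/def2-TZVP//B3LYP-D3(BJ)/def2-SVP in the gas phase. For the low modes after Grimme you have a barrier of 32.6 kcal/mol in free energy (low modes after Grimme, 1 M) above the reactant at its lowest located minimum at ωB97M-V/def2-TZVP//B3LYP-D3(BJ)/def2-SVP in the gas phase.

From where do you count? A separate starting point remains: the minimum at the reactant end of the path. Counted from it, the climb comes out as a barrier of 27.7 kcal/mol in electronic energy above the minimum at the reactant end of the path at ωB97M-V/def2-TZVP//B3LYP-D3(BJ)/def2-SVP in the gas phase.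

Where does the step lead? The step shows a reaction energy that comes to -4.4 kcal/mol in electronic energy between the minima at the two ends of the path at ωB97M-V/def2-TZVP//B3LYP-D3(BJ)/def2-SVP in the gas phase. It also shows a reaction energy that comes to -4.6 kcal/mol in electronic energy between the minima at the two ends of the path at B3LYP-D3(BJ)/def2-SVP in the gas phase.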